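Student: When somebody quotes "the barrier" of this cycloaddition, which number is meant?

Let us begin with the structures as drawn. The diene `F/[CH:2]=[CH:6]/[CH:9]=[CH2:5]` carries a fluorine on C2, while its other end, C5, is a plain methylene end. The alkene partner `CC(=O)/[CH:3]=[CH:8]/C(F)(F)F` has an acetyl group on C3 and a trifluoromethyl group on C8. Two bonds form, C5-C3 and C2-C8. C9-C6 rises to a double bond, while C5-C9, C6-C2 and C3-C8 each drop to a single bond. The reacting atoms form a ring of six atoms at the saddle point, whose shape is endo, with the acetyl carbonyl s-cis to the C3-C8 double bond, and the product is `CC(=O)[C@H]1CC=C[C@@H](F)[C@@H]1C(F)(F)F`.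

From the structures alone, the forecaster reasoned that the acetyl and trifluoromethyl groups both pull electron density out of the alkene. It reasoned that such an alkene should react readily with a diene to which fluorine would give only a weak push. The forecaster judged the pairing of C5 with C3 to be reasonable in charge terms. It expected the climb to be somewhat easier than for a pair with no such groups. The forecaster argued that trading two pi bonds for two sigma bonds should release much energy, and that fluorine on a saturated carbon would add some stabilisation.

Now a convention is needed: energies are given in electronic energy at ωB97M-V/def2-TZVP//B3LYP-D3(BJ)/def2-SVP in the gas phase, unless something else is named, and a barrier is counted from the separated molecules. For the saddle point the calculation gives a 14.6 kcal/mol barrier in electronic energy above the separated molecules at ωB97M-V/def2-TZVP//B3LYP-D3(BJ)/def2-SVP in the gas phase. On that height, the blind forecast of 19.5 kcal/mol for the barrier in electronic energy above the separated molecules at ωB97M-V/def2-TZVP//B3LYP-D3(BJ)/def2-SVP in the gas phase was 4.9 kcal/mol too high. Across the whole step it finds a -47.3 kcal/mol reaction energy in electronic energy between the separate, relaxed molecules of the two sides at ωB97M-V/def2-TZVP//B3LYP-D3(BJ)/def2-SVP in the gas phase. The blind forecast of -37.0 kcal/mol for the reaction energy in electronic energy between the separate, relaxed molecules of the two sides at ωB97M-V/def2-TZVP//B3LYP-D3(BJ)/def2-SVP in the gas phase was 10.3 kcal/mol too high.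

Next, change the kind of energy and keep everything else. With vibrations counted at rest we have a 16.3 kcal/mol barrier in electronic energy with zero-point energy above the separated molecules at ωB97M-V/def2-TZVP//B3LYP-D3(BJ)/def2-SVP in the gas phase. The thermal terms lead to a 15.4 kcal/mol barrier in enthalpy above the separated molecules at ωB97M-V/def2-TZVP//B3LYP-D3(BJ)/def2-SVP in the gas phase. Then comes the step that students stumble over: going from electronic energy to free energy (harmonic, 1 atm) at B3LYP-D3(BJ)/def2-SVP in the gas phase raises the barrier, counted from the separated molecules, by 15.7 kcal/mol. The resulting value is a 30.3 kcal/mol barrier in free energy (harmonic, 1 atm) above the separated molecules at ωB97M-V/def2-TZVP//B3LYP-D3(BJ)/def2-SVP in the gas phase. The treatment of low modes after Grimme places each vibration's entropy between that of a harmonic oscillator and that of a free rotor, closer to the rotor the softer the vibration, while zero-point energy and enthalpy stay harmonic. With it one obtains a 30.8 kcal/mol barrier in free energy (low modes after Grimme, 1 atm) above the separated molecules at ωB97M-V/def2-TZVP//B3LYP-D3(BJ)/def2-SVP in the gas phase. Changing the standard state turns the harmonic value into a 28.4 kcal/mol barrier in free energy (harmonic, 1 M) above the separated molecules at ωB97M-V/def2-TZVP//B3LYP-D3(BJ)/def2-SVP in the gas phase, and the other into a 28.9 kcal/mol barrier in free energy (low modes after Grimme, 1 M) above the separated molecules at ωB97M-V/def2-TZVP//B3LYP-D3(BJ)/def2-SVP in the gas phase.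

Now keep the geometries and change the level: the barrier in electronic energy above the separated molecules in the gas phase, always with the saddle point and the minima on both sides as optimised at B3LYP-D3(BJ)/def2-SVP, comes to 7.4 kcal/mol at B3LYP-D3(BJ)/def2-SVP, 18.2 kcal/mol at B3LYP/6-31G(d), 12.8 kcal/mol at B3LYP-D3(BJ)/def2-TZVP, 15.0 kcal/mol at ωB97X-D/6-311+G(d,p) and 14.6 kcal/mol at ωB97M-V/def2-TZVP. Against the geometry's own level, going from B3LYP-D3(BJ)/def2-SVP to B3LYP-D3(BJ)/def2-TZVP//B3LYP-D3(BJ)/def2-SVP, in electronic energy in the gas phase, raises the barrier, counted from the separated molecules, by 5.5 kcal/mol. Likewise, going from B3LYP-D3(BJ)/def2-SVP to ωB97X-D/6-311+G(d,p)//B3LYP-D3(BJ)/def2-SVP, in electronic energy in the gas phase, raises the barrier, counted from the separated molecules, by 7.6 kcal/mol. Finally among the levels, going from B3LYP-D3(BJ)/def2-SVP to B3LYP/6-31G(d)//B3LYP-D3(BJ)/def2-SVP, in electronic energy in the gas phase, raises the barrier, counted from the separated molecules, by 10.9 kcal/mol.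

The medium remains. For acetonitrile, going from the gas phase to the SMD (solvation model based on density) continuum model of acetonitrile at B3LYP-D3(BJ)/def2-SVP, in electronic energy, moves the barrier, counted from the separated molecules, by 0.3 kcal/mol, which counts as about the same. For toluene, going from the gas phase to the SMD (solvation model based on density) continuum model of toluene at B3LYP-D3(BJ)/def2-SVP, in electronic energy, moves the barrier, counted from the separated molecules, by 0.6 kcal/mol, which counts as about the same.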